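Which bonds have to be made and broken in `C[C@H:3]([CH2:1]C#N)[N+:4](C)(C)[O-:5]>>C/[CH:3]=[CH:1]/C#N.C[N:4](C)[OH:5]`, and what stands on each side? As drawn, from left to right, this step is a Cope elimination. H1-O5 forms, H1-C1 breaks and C3-N4 breaks, while C1-C3 rises to a double bond. The reactant is an amine oxide with two formal charges: N4 is positive and bears two methyl groups, C3 and O5, and O5 is negative and bound to N4 alone. C3 is a stereocentre bearing a methyl group and one hydrogen. C1 is a methylene carbon bearing the cyano group, and H1 is one of its two hydrogens. The product side holds two uncharged molecules. One is an alkene nitrile, drawn with the methyl group on C3 and the cyano group on C1 on opposite sides of the double bond. The other is the hydroxylamine whose N4 bears two methyl groups. The energies are electronic, in the gas phase; each reaction energy is taken between the separate, relaxed molecules of the two sides; one set of geometries, optimised at B3LYP-D3(BJ)/def2-SVP, serves both levels. This step's reaction energy reads -4.5 kcal/mol at B3LYP/def2-SVP and 4.2 kcal/mol at B3LYP-D3(BJ)/def2-SVP, a shift of +8.7 kcal/mol; the two levels give the reaction energy opposite signs. Among the 61 steps counted for this class, the same change of level shifts the reaction energy by +8.2 kcal/mol in the median, by +6.5 kcal/mol to +10.3 kcal/mol in eight of ten; this step, one of those counted, lies inside that span. Given a further step of the class, the estimate of the reaction energy at B3LYP-D3(BJ)/def2-SVP is the value at B3LYP/def2-SVP plus 8.2 kcal/mol, allowing 2.1 kcal/mol (how far the span above reaches from its median); the margin is on the shift between the two levels alone, not on how accurate either level is. This step by the rule: -4.5 kcal/mol plus 8.2 kcal/mol comes to 3.7 kcal/mol, against 4.2 kcal/mol at B3LYP-D3(BJ)/def2-SVP; 0.5 kcal/mol apart, inside the margin.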